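Bonds to make and break in `C[N+:2](C)(C)[N-:7][C:3](=[O:1])[c:6]1ccncc1>>C[N:2](C)C.c1c[c:6]([N:7]=[C:3]=[O:1])ccn1`: C6-N7 forms, C6-C3 breaks, N7-N2 breaks.

The step drawn here, read from left to right, is a Curtius-type rearrangement of an N-acyl aminimide, the carbon group passing from the acyl carbon to nitrogen as the tertiary amine leaves.

Reading the left side: N2 carries three methyl groups and the formal plus charge, and N7 carries the formal minus charge. N7 sits between N2 and C3. C3 carries O1 as a carbonyl oxygen and is bonded to C6. The ring is six-membered, with one ring nitrogen. Right side: the ring hangs on N7 through C6, N7 is double-bonded to C3, C3 is double-bonded to O1, and N2 has gone off as a neutral amine with its three methyl groups. So C3-N7 rises to a double bond.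

Open points. Does C6 shift over to N7 while N2 is leaving, or does N2 go off and leave something behind in a minimum of its own? How far has each of the three bonds moved by the saddle point? What happens to the charge on N2?

The path runs in one stage.

Now the distances. The two bonds that break open with a C6-C3 distance of 1.51 Å at the reactant end of the path and an N7-N2 distance of 1.46 Å. The saddle point, with a single imaginary frequency of 566i cm-1, has lengths of 1.88 Å for C6-N7 and 1.67 Å for C6-C3 and 2.16 Å for N7-N2 at the transition state. For scale on the new bond, the path closes with a C6-N7 distance of 1.39 Å at the product end of the path.

How far has each bond come? The charges are IAO charges and the bond orders are of Wiberg's kind, in the IAO basis, at B3LYP-D3(BJ)/def2-SVP. C6-N7 stands at 35% of its change in bond order at the transition state, C6-C3 stands at 40% of its change in bond order, and N7-N2 stands at 72% of its change in bond order. As for the sequence, along the path N7-N2 changes before C6-N7, and along the path C6-C3 lags behind N7-N2. Of the remaining pair, along the path C6-C3 and C6-N7 change together. The bond order of N7-N2 at the transition state, 0.27, is smaller than that of C6-C3, 0.58.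

What of the two bonds around C3 on the way to the new chain of N7, C3 and O1? The optimised structure has C3-N7 with a bond order of 1.65 at the transition state and C3-O1 with a bond order of 1.67.

Where between the two ends does this structure lie? The saddle point is central, and the three forming and breaking bonds have made 49% of their change in bond order on average at the transition state.

Back to the charge question: the plus charge on N2 is a drawn one, and the amine departs neutral. How much of that has happened at the saddle point? The leaving nitrogen starts with a charge of 0.17 e on N2 at the reactant end of the path and stands at a charge of -0.10 e on N2 at the transition state. Its old partner starts with a charge of -0.47 e on N7 at the reactant end of the path and stands at a charge of -0.32 e on N7 at the transition state.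

How high is the pass? What follows is electronic energy at ωB97M-V/def2-TZVP on geometries from B3LYP-D3(BJ)/def2-SVP in the gas phase wherever nothing else is named, with each barrier counted from the minimum at the reactant end of the path. The calculation gives a barrier above the minimum at the reactant end of the path, in electronic energy at ωB97M-V/def2-TZVP//B3LYP-D3(BJ)/def2-SVP in the gas phase that comes to 40.5 kcal/mol.

And where does the step end? It closes with a -22.4 kcal/mol reaction energy between the minima at the two ends of the path, in electronic energy at ωB97M-V/def2-TZVP//B3LYP-D3(BJ)/def2-SVP in the gas phase.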